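`Cc1c(F)c(N2C[C@H]3C[C@@H]2C[N@H+:4]3[C@@:9](Oc2ccccc2)(OC(C)(C)C)[O-:5])nc2c1c(=O)c(C(=O)O)cn2C1CC1.c1[c:6]([nH:10]ccc1)=[O:8]`

How high is the barrier of the step below, and how long are O5-H10 and N4-H4 at its transition state? The forecaster saw the structures, the bonds that change, the level and the medium, and it saw no number of the calculation. The reaction as drawn is `Cc1c(F)c(N2C[C@H]3C[C@@H]2C[N@H+:4]3[C@@:9](Oc2ccccc2)(OC(C)(C)C)[O-:5])nc2c1c(=O)c(C(=O)O)cn2C1CC1.c1[c:6]([nH:10]ccc1)=[O:8]>>c1(cn(C2CC2)c2c(c1=O)c(C)c(c(n2)N1[C@H]2C[N:4]([C@@H](C1)C2)[C@:9](OC(C)(C)C)(Oc1ccccc1)[OH:5])F)C(O)=O.c1ccc[c:6]([n:10]1)[OH:8]`. What happens here is a proton relay via 2-pyridone which converts a zwitterionic tetrahedral adduct into the neutral one. On the left, the substrate carries H4 on the positively charged N4 and a negatively charged O5 on C9, and C9 also bears N4, a phenoxy group and a tert-butoxy group. The pyridone carries H10 on N10 and O8 on C6. Between the two sides, O5-H10 and H4-O8 form, and N4-H4 and N10-H10 break.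

The forecaster reasoned that neutralising the charge-separated adduct in the gas phase should release energy and keep the barrier down. It reasoned that attractive contacts between the two reactants should steady them, and it expected the pyridone to pay for giving up its tautomer. The forecaster judged O5 to be the strongest base present and H10 on N10 to be fairly acidic. It expected H10 to sit largely on O5 at the transition state. The forecaster thought O8 a weak base until N10 lost its proton, and it expected H4 to move less far. It expected N4-H4 to be noticeably stretched beyond a normal ammonium bond, and it expected O5-H10 to be only slightly longer than a normal hydroxyl bond.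

The neural network potential OrbMol v2 gave both energies and geometries. Barriers count from the path's first minimum, in gas-phase electronic energy, unless said otherwise; in that minimum the molecules lie together as one complex. Across the step the calculation gives a reaction energy of -1.8 kcal/mol between the path's two minima, with the products together as one complex. This step has a barrier that comes to 5.0 kcal/mol. The blind guess of 3.5 kcal/mol for the barrier turned out 1.5 kcal/mol too low. The path was traced from a single starting conformer.

Now the structure of the saddle point. Bond orders are Wiberg's, computed with GFN2-xTB. Around the pyridone, the saddle point shows a bond order of 0.37 for N10-H10 in the transition structure, a bond order of 0.22 for H4-O8 and a bond order of 1.37 for O8-C6. The same structure shows a bond order of 0.67 for N4-H4, a bond order of 0.49 for O5-H10 and a bond order of 1.13 for C9-O5.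

The lengths come next. On the pyridone nitrogen, the reactant has N10-H10 of length 1.05 Å at the reactant end, and the saddle point has an N10-H10 separation of 1.34 Å at the saddle. On the pyridone oxygen, the product has H4-O8 of length 1.00 Å at the path's end, and the saddle point has an H4-O8 length of 1.45 Å at the saddle point.

On the amine nitrogen of the adduct, the reactant has N4-H4 at 1.04 Å at the start of the path, and the computed saddle point has N4-H4 at 1.11 Å at the saddle point. The guess of 1.20 Å for N4-H4 was 0.09 Å too long. On the adduct oxygen, the product has O5-H10 of length 0.99 Å in the path's last minimum, and the saddle point has O5-H10 of length 1.15 Å at the saddle. The guess of 1.10 Å for O5-H10 lay 0.05 Å too short. The potential was fitted to ωB97M-V/def2-TZVPD. The energy of the saddle point was lowered by three tenths of a kcal/mol, to match DFT on related steps.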